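`CC/[CH:5]=[N+:2](/C)[O-:7].COC[C:4]#[CH:3]`

Bonds to make: C5-C3 and O7-C4, in this reaction: `CC/[CH:5]=[N+:2](/C)[O-:7].COC[C:4]#[CH:3]>>CC[C@H:5]1[N:2](C)[O:7][C:4](COC)=[CH:3]1`.

The step drawn here, read from left to right, is a 1,3-dipolar cycloaddition of a nitrone to an alkyne.

Keep the left partner straight. In the nitrone, C5 carries one hydrogen and an ethyl group and is double-bonded to N2. N2 carries a methyl group and O7, with the formal plus charge on N2 and the formal minus charge on O7. As drawn, the ethyl group on C5 and the methyl group on N2 stand trans across C5-N2. The right partner is a terminal alkyne. C3 carries one hydrogen, and C4 carries a methoxymethyl group, a methylene joined through an ether oxygen to a methyl.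

The pairing of the ends matters. The nitrone offers a chain of three atoms, C5, N2 and O7, and its two ends are the atoms that bond to the alkyne. C5 bonds to the terminal C3, and O7 bonds to the substituted C4. So the oxygen goes to the carbon with the methoxymethyl group, and the carbon with the ethyl group goes to the carbon with the hydrogen.

C5-N2 drops to a single bond. C3-C4 is a triple bond in the alkyne and a double bond in the product. No bond is drawn as broken: every pair of atoms joined on the left is still joined on the right.

New in the product is a five-membered ring, in the order C5, N2, O7, C4, C3, with its double bond at C3-C4. The formal charges are gone, so N2 and O7 are neutral. C5 is now a stereocentre, drawn in one configuration, bearing hydrogen, the ethyl group, N2 and C3.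

Both barriers count from the separated molecules, at B3LYP-D3(BJ)/def2-SVP, with geometries and harmonic frequencies of that level, as ideal gases at 298.15 K and 1 atm each; in this class two molecules meet at the saddle point.

From electronic to Gibbs free energy a barrier adds three changes: zero-point energy, thermal enthalpy, and entropy times minus the temperature.

A correction of +13.2 kcal/mol leads from 6.9 kcal/mol in electronic energy to 20.1 kcal/mol in free energy.

By itself the entropy term is +12.8 kcal/mol: two molecules that moved freely are one unit at the saddle point, and that motion is now vibration.

Four in five of 201 counted reactions of the class show a correction from +12.0 kcal/mol to +14.2 kcal/mol, median +13.1 kcal/mol; here it lies inside that range.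

Adding 13.1 kcal/mol to the electronic barrier of each of these reactions gave the one in free energy to within 1.1 kcal/mol in at least four cases in five: the margin to keep.

6.9 kcal/mol plus 13.1 kcal/mol makes 20.0 kcal/mol; computed: 20.1 kcal/mol; the gap, 0.1 kcal/mol, lies inside the margin.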